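`CC(=O)c1ccc(/[CH:2]=[S+:9]/[O-:6])cc1.FC(F)(F)[C:7]#[C:1]C(F)(F)F`

C2-C7 and O6-C1 are the two bonds that have to be made in `CC(=O)c1ccc(/[CH:2]=[S+:9]/[O-:6])cc1.FC(F)(F)[C:7]#[C:1]C(F)(F)F>>CC(=O)c1ccc([C@@H:2]2[S:9][O:6][C:1](C(F)(F)F)=[C:7]2C(F)(F)F)cc1`. In the same step C2-S9 drops to a single bond and C7-C1 drops to a double bond. No atom leaves: every atom of both reactants stands in the product.

What does the first partner bring? It brings a chain of three atoms: C2, S9 and O6. C2 bears one hydrogen and an aryl ring, and that ring carries an acetyl group para to C2. C2 is double-bonded to S9, S9 bears a formal positive charge, and O6 bears a formal negative one. The two ends of the chain, C2 and O6, are the atoms that take the new bonds, and S9 stays between them.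

What does the second partner bring? It brings the two carbons of a triple bond, C7 and C1, each with a trifluoromethyl group. The two carbons are alike as drawn, so either of them can meet C2. The labels simply name the one that does.

What comes out? Walking round the product gives C2, S9, O6, C1, C7 and back to C2, a ring of five atoms. Its one carbon-carbon double bond joins C1 and C7, and each of these two atoms keeps its trifluoromethyl group. The formal charges on S9 and O6 are gone. C2 now has four different neighbours: hydrogen, the aryl ring, S9 and C7.

All of this happens in one step, and at its saddle point C2, S9, O6, C1 and C7 form a ring of five atoms. How high is that saddle point?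

Each number in a solvent rests on single points at the gas-phase geometries, in electronic energy at B3LYP-D3(BJ)/def2-SVP, and is set against the gas phase; the barrier is counted from the complex of the two partners; up to 0.5 kcal/mol counts as about the same.

Closing the ring takes, in the calculation, a barrier of 10.9 kcal/mol in the gas phase.

In acetonitrile the conductor-like model leaves the barrier unchanged to the tenth of a kcal/mol and SMD lowers it by 0.4 kcal/mol: both count as about the same as in the gas phase.

In toluene the conductor-like model leaves the barrier unchanged to the tenth of a kcal/mol and SMD lowers it by 0.1 kcal/mol: both count as about the same as in the gas phase.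

In the conductor-like model the barrier comes out about the same in acetonitrile and in toluene: 0.0 kcal/mol apart.

Charges are IAO charges.

The labelled atoms are C2, S9 and O6 of the three-atom chain and C7 and C1 of the triple bond, and the bonds that change at them in this step are C2-C7, O6-C1, C2-S9, C7-C1 and S9-O6.

At the transition state the labelled atoms bear 0.28 e less charge, signs aside, than at the reactant end of the path.

Take 100 steps computed alike whose labelled atoms bear over 0.10 e less charge, signs aside, at the transition state: acetonitrile in the conductor-like model lowers the barrier in 31 of them, leaves it about the same in 35 and raises it in 34; this step is among the 35 with about the same barrier; in SMD acetonitrile leaves this step's barrier about the same.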